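`[CH2:6]=[NH+:5][CH2-:9].C[C:2](C1CCC1)=[CH2:1]`

Four alkenes that differ in one group on C2 each add the same dipole: how high is each barrier, and which other quantity changes along with it?

The dipole is `[CH2:6]=[NH+:5][CH2-:9]`. Its middle atom N5 carries a hydrogen and the formal positive charge, C6 is a methylene end joined to N5 by a double bond, and C9 is a methylene end that carries the formal negative charge. The alkene of the cyclobutyl member is `C[C:2](C1CCC1)=[CH2:1]`: C1 is a terminal methylene, and C2 bears a methyl group and the cyclobutyl group. All four alkenes keep that methyl group on C2, and the second group on C2 is the one position that varies.

The whole step, as drawn for the cyclobutyl member, is `[CH2:6]=[NH+:5][CH2-:9].C[C:2](C1CCC1)=[CH2:1]>>C[C@:2]1(C2CCC2)[CH2:9][NH:5][CH2:6][CH2:1]1`. Two bonds form, C6-C1 and C9-C2. C6-N5 drops to a single bond, and C1-C2 drops to a single bond. The new ring holds five atoms, C1, C2, C9, N5 and C6, as the product `C[C@@:2]1(C2CCC2)[CH2:1][CH2:6][NH:5][CH2:9]1` makes plain. In that drawn product the formal charges are gone and N5 keeps its hydrogen. Every member closes this ring in the same way, with C2 as the ring atom that carries the methyl group and the varied group.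

The other alkenes are `[CH2:1]=[C:2](C)C1CCCC1` for the cyclopentyl member, `[CH2:1]=[C:2](C)OC(C)(C)C` for the tert-butoxy member and `[CH2:1]=[C:2](C)C(OC)OC` for the dimethoxymethyl member. The varied group stands directly on C2, the atom that bonds to C9, and C1 is the neighbouring atom. By the atom attached to C2, the members fall into two kinds. Three join through carbon. The tert-butoxy member joins through oxygen, and behind that oxygen stands a carbon with three methyl groups. Among the three joined through carbon, the cyclobutyl and cyclopentyl groups hold carbon and hydrogen alone. The cyclobutyl group is a ring of four carbons and the cyclopentyl group a ring of five. The dimethoxymethyl group puts on C2 a carbon that bears a hydrogen and two methoxy groups, so its two oxygens stand one carbon away from C2.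

From these structures the forecaster reasoned that a dipole with a carbanion-like end would react fastest with an alkene that is not electron-rich. The forecaster argued that the oxygen of the tert-butoxy group would push electron density into the double bond and make the bond from C9 to C2 costly. It expected the tertiary group behind that oxygen to take up considerable room as well, so the tert-butoxy member should have the highest barrier. The forecaster expected that the two oxygens of the dimethoxymethyl group would withdraw electron density without donating into the double bond, which should give the lowest barrier. The forecaster judged that the two cycloalkyl groups would differ only slightly in their electronic effect. The cyclobutyl group was thought to donate a little less and to take up less room than the cyclopentyl group, so the cyclobutyl member should lie below the cyclopentyl member.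

For the barriers, the setting, unless another is named: electronic energy, ωB97M-V/def2-TZVP//B3LYP-D3(BJ)/def2-SVP, the gas phase, with a barrier measured from the separated molecules. The blind forecast that the barriers would rise in the order the dimethoxymethyl member, the cyclobutyl member, the cyclopentyl member and the tert-butoxy member holds as far as the calculation tells them apart: in rising order of the barrier in electronic energy above the separated molecules at ωB97M-V/def2-TZVP//B3LYP-D3(BJ)/def2-SVP in the gas phase: the dimethoxymethyl member, -0.4 kcal/mol; the cyclobutyl member, 3.0 kcal/mol, and the cyclopentyl member, 3.0 kcal/mol, about the same; the tert-butoxy member, 6.1 kcal/mol. The calculation finds a range of 6.5 kcal/mol between the lowest and the highest value of the barrier in electronic energy above the separated molecules at ωB97M-V/def2-TZVP//B3LYP-D3(BJ)/def2-SVP in the gas phase in the series.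

Which other quantity changes from member to member? The reaction energy is the plain one to take up now. In rising order of the reaction energy in electronic energy between the separate, relaxed molecules of the two sides at ωB97M-V/def2-TZVP//B3LYP-D3(BJ)/def2-SVP in the gas phase: the dimethoxymethyl member, -72.5 kcal/mol; the cyclopentyl member, -71.2 kcal/mol, and the cyclobutyl member, -70.9 kcal/mol, about the same; the tert-butoxy member, -66.7 kcal/mol. Does the reaction energy go along with the barrier here?

Among the four members, in every pair that differs in both, the lower barrier in electronic energy above the separated molecules at ωB97M-V/def2-TZVP//B3LYP-D3(BJ)/def2-SVP in the gas phase goes with the lower reaction energy between the separate, relaxed molecules of the two sides.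

Now the geometry at the transition state, starting from C6-C1. In rising order of the length of C6-C1 at the transition state: the tert-butoxy member, 2.43 Å; the cyclobutyl member, 2.49 Å, and the dimethoxymethyl member, 2.49 Å, and the cyclopentyl member, 2.50 Å, about the same. The optimised structures have a C9-C2 distance of 2.52 Å at the transition state of the dimethoxymethyl member and a C9-C2 distance of 2.48 Å at the transition state of the cyclobutyl member. Beside them stand a C9-C2 distance of 2.47 Å at the transition state of the cyclopentyl member and a C9-C2 distance of 2.44 Å at the transition state of the tert-butoxy member. How does the C9-C2 distance at the transition state stand beside the barrier?

Among the four members, in every pair that differs in both, the lower barrier in electronic energy above the separated molecules at ωB97M-V/def2-TZVP//B3LYP-D3(BJ)/def2-SVP in the gas phase goes with the longer C9-C2 distance at the transition state; in one further pair the barrier differs though that distance does not.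

The remaining quantity is how far each forming bond has come, and bond orders are Wiberg bond orders in the IAO basis, at B3LYP-D3(BJ)/def2-SVP. The transition state is early in all four members. Take the dimethoxymethyl member: C6-C1 has made 22% of its change in bond order at the transition state of the dimethoxymethyl member, and C9-C2 has made 20% of its change in bond order. For the cyclobutyl member, C6-C1 has made 26% of its change in bond order at the transition state of the cyclobutyl member, while C9-C2 has made 24% of its change in bond order. Beside these stands the cyclopentyl member, where C6-C1 has made 24% of its change in bond order at the transition state of the cyclopentyl member and C9-C2 has made 23% of its change in bond order. For the tert-butoxy member, with oxygen as the atom attached to C2, C6-C1 has made 28% of its change in bond order at the transition state of the tert-butoxy member, and C9-C2 has made 26% of its change in bond order. At the transition state of the tert-butoxy member, C6-C1 and C9-C2 are about equally far along.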